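`C[Si](C)(C)C[C:5](/[CH:2]=[CH:4]\[O:7][C:9](C)=O)=[O:6]`

C5 carries a trimethylsilylmethyl group and a carbonyl oxygen, O6, while C9 carries a methyl group and a carbonyl oxygen of its own: you can read all of that straight off `C[Si](C)(C)C[C:5](/[CH:2]=[CH:4]\[O:7][C:9](C)=O)=[O:6]>>C[Si](C)(C)C/[C:5](=[CH:2]/[CH:4]=[O:7])[O:6][C:9](C)=O`. The step drawn here, read from left to right, is a 1,5-shift of an acyl group between the two oxygens of an enol ester of a 1,3-dicarbonyl compound.

What is the reactant? It is a ketone whose carbonyl carbon C5 holds the trimethylsilylmethyl group on one side and the alkene carbon C2 on the other. C2 and C4 share a carbon-carbon double bond, each of them bears one hydrogen, and that double bond is drawn with C5 and O7 on the same side. C4 holds O7, and O7 links C4 to C9, the carbonyl carbon of an acetyl group. You therefore have two oxygens to watch: O6, doubly bonded to C5, and O7, singly bonded to both C4 and C9.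

Which bonds change? O6-C9 forms and O7-C9 breaks. Along the chain between the two oxygens, O6-C5 drops to a single bond, C5-C2 rises to a double bond, C2-C4 drops to a single bond, and C4-O7 rises to a double bond.

And the trimethylsilylmethyl group? It stays on C5, and the methyl group stays on C9.

What is new in the product, `C[C:9](=O)[O:6]/[C:5](=[CH:2]\[CH:4]=[O:7])C[Si](C)(C)C`? O6 is now an ester oxygen joining C5 to C9, C5 bears a double bond to C2, and C4 is an aldehyde carbon with O7 as its carbonyl oxygen.

Counted from the reactant at its lowest located minimum: electronic energies, gas phase, geometries from B3LYP-D3(BJ)/def2-SVP throughout. The barrier of this step: 12.6 kcal/mol at B3LYP-D3(BJ)/def2-SVP; 14.6 kcal/mol at ωB97M-V/def2-TZVP; the move, +2.0 kcal/mol. For that change the class's median is +1.8 kcal/mol over 160 steps computed alike; eight of ten lie between +1.0 kcal/mol and +2.9 kcal/mol; this step lies inside that span. What to allow for on a next step of this class computed alike: 1.1 kcal/mol around the barrier at B3LYP-D3(BJ)/def2-SVP with the class's median added, as in eight of ten or more of these steps. For this step the sum is 14.4 kcal/mol and the barrier at ωB97M-V/def2-TZVP 14.6 kcal/mol: 0.2 kcal/mol apart, within the allowance.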